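`C[N:8]=[N+:5]=[N-:1].COc1cccc([C:7]#[CH:6])c1`

Two bonds have to be made here, N8-C6 and N1-C7, and none has to be broken outright. Let us write the whole change on the board, with the reacting atoms labelled: `C[N:8]=[N+:5]=[N-:1].COc1cccc([C:7]#[CH:6])c1>>COc1cccc(-[c:7]2[n:1][n:5][n:8](C)[cH:6]2)c1`. As drawn, from left to right, this step is a 1,3-dipolar cycloaddition of an azide to an alkyne.

We take the azide. It is a chain of three nitrogens, N8, N5 and N1. N8 carries the methyl group, N5 in the middle carries a formal positive charge, and N1 at the far end carries a formal negative charge. N8-N5 and N5-N1 are both drawn as double bonds. The alkyne is a chain of two carbons, C6 and C7, joined by a triple bond. C6 carries its hydrogen, and C7 carries the benzene ring, which holds a methoxy group in the meta position.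

Now the right-hand side of the drawing. N8 keeps its methyl group and is bonded to C6. N1 is bonded to C7, and C7 keeps the benzene ring. So each end of the azide chain meets one end of the alkyne, and C6 stands between N8 and C7. The drawn product holds a ring of five atoms, with the methyl group and the methoxy-bearing benzene ring as its two substituents.

Two conventions go on the board with the numbers. What follows is electronic energy at B3LYP-D3(BJ)/def2-SVP in the gas phase wherever nothing else is named, with each barrier counted from the complex of the two partners. By bond order is meant the Wiberg bond order in the IAO basis, by charge the IAO charge.

We keep our eyes on the pair N8 and C6 and on the pair N1 and C7, and we walk the path from the reactant end. Once 2% of the stretch of the path in which the bonds change lies behind, the electronic energy at B3LYP-D3(BJ)/def2-SVP in the gas phase has come to 16.2 kcal/mol above the complex of the two partners; N8-C6 measures 2.43 Å (bond order 0.08), N1-C7 measures 2.60 Å (0.06).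

Where does the transition state lie? The transition state comes at 30% of the stretch of the path in which the bonds change. How high does the path stand there? The calculation finds a barrier in electronic energy above the complex of the two partners at B3LYP-D3(BJ)/def2-SVP in the gas phase that comes to 22.0 kcal/mol. Right beside it we write a barrier in electronic energy above the complex of the two partners at ωB97M-V/def2-TZVP//B3LYP-D3(BJ)/def2-SVP in the gas phase that comes to 25.6 kcal/mol. How far have the forming bonds come at the transition state? The two forming bonds have made 21% of their change in bond order at the transition state, on average: by that measure (under 40% early, over 60% late) it is early; where it lies on the way, in per cent of the stretch, is another measure. Along the path the bonds change in one stage.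

We go on along the path and return to N8 and C6, and to N1 and C7. Once 75% of the stretch of the path in which the bonds change lies behind, the electronic energy at B3LYP-D3(BJ)/def2-SVP in the gas phase has come to 16.8 kcal/mol below the complex of the two partners; N8-C6 measures 1.64 Å (bond order 0.95), N1-C7 measures 1.75 Å (0.91). At 75% of that stretch the path is not yet at its end: the energy there lies 52.6 kcal/mol above the minimum at the product end of the path. The calculation gives a reaction energy in electronic energy between the minima at the two ends of the path at B3LYP-D3(BJ)/def2-SVP in the gas phase that comes to -69.4 kcal/mol.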